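`C1CC[C:6]([CH-:4][N+:9]#[C:1]C2CC2)=[C:3]([CH3:7])C1>>C1CC/[C:6](=[CH:4]/[N:9]=[CH:1]/C2CC2)[C:3](=[CH2:7])C1`

`CC[C:1]#[N+:9][CH-:4][C:6]1=[C:3]([CH3:7])CCCC1>>CC/[CH:1]=[N:9]/[CH:4]=[C:6]1/CCCC[C:3]1=[CH2:7]`

One class holds both reactions shown: taken from left to right as drawn, either one is a [1,6] shift of hydrogen from a methyl group, cis to the dipole on the far carbon of the vinyl group, to the nitrile carbon of a C-vinyl nitrile ylide, giving a 2-azatriene.

The single change between the two structures, for my notes: C1 carries a cyclopropyl group in the cyclopropyl member and an ethyl group in the ethyl member. One account of the bonds covers both reactions.

Left-hand side, in each: the ylide, with the positive formal charge on N9 and the negative one on C4. C1 is the nitrile carbon, with its triple bond to nitrogen. C4 is attached to the ring carbon C6, C6 is double-bonded to the ring carbon C3, and C3 bears a methyl group, C7, with H7 among its hydrogens.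

Right-hand side, in each: the uncharged azatriene. H7-C1 forms and H7-C7 breaks. C7-C3 rises to a double bond, leaving C7 as a methylene end on the ring. C6-C4 rises to a double bond, and C3-C6 drops to a single bond. The triple bond from the nitrile carbon to nitrogen stands as a double bond on this side.

Where the varied group sits: directly on C1, on both sides, and C1 is an atom whose bonds change. On the right, that carbon holds H7 beside the group. The group's own bonds are drawn alike on the two sides.

Lower means further towards the negative; at 1.0 kcal/mol or less apart, two reaction energies are too close to call; reactants and products keep the structures optimised at B3LYP-D3(BJ)/def2-SVP, at whichever level their energy is computed; both reaction energies are defined alike: the difference between the reactant and the product, each at its lowest located minimum, with the left-hand side subtracted; only the level changes; the reaction energies stay electronic and in the gas phase.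

At M06-2X/def2-TZVP the reaction energy of the cyclopropyl member is -22.0 kcal/mol and that of the ethyl member -23.4 kcal/mol: a difference of 1.4 kcal/mol, and the ethyl member lies lower.

Taken at ωB97M-V/def2-TZVP, the reaction energy is -23.8 kcal/mol in the cyclopropyl member's case and -25.3 kcal/mol in the ethyl member's; the ethyl member's reaction energy is the lower of the two, by 1.5 kcal/mol.

Subtracting the cyclopropyl member's reaction energy from the ethyl member's gives the energy of a formal exchange: the ethyl member's reaction forwards, the cyclopropyl member's backwards.

On going from M06-2X/def2-TZVP to ωB97M-V/def2-TZVP the reaction energy of the cyclopropyl member shifts by -1.8 kcal/mol, the one of the ethyl member by -1.9 kcal/mol; with its sign, the difference is -1.4 kcal/mol before and -1.5 kcal/mol after the change, 0.1 kcal/mol apart.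

For 123 counted pairs from 113 reactions of the class, signs aside, the median is 1.0 kcal/mol for a reaction energy's shift and 0.4 kcal/mol for a difference's change, and 0.6 kcal/mol bounds the change in eight pairs out of ten; for the 85 pairs that can be ranked at M06-2X/def2-TZVP, the ranking at ωB97M-V/def2-TZVP is the same in 70, reversed in none and too close to call in 15; the pairs counted for the class include this pair.

For a pair of the class that was not counted, take the difference as it stands at M06-2X/def2-TZVP and use that value at ωB97M-V/def2-TZVP: eight pairs out of ten stay within 0.6 kcal/mol; the ranking is kept in 70 of 85 ranked pairs; one reaction energy alone shifts by 1.0 kcal/mol in the median, at least double the 0.4 kcal/mol of a difference; whether either level is right in itself, these counts do not say.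

Carried over unchanged, this pair's difference would be off by 0.1 kcal/mol, within the 0.6 kcal/mol allowed; and the ethyl member keeps the lower reaction energy from M06-2X/def2-TZVP to ωB97M-V/def2-TZVP.

How often such an estimate holds was counted on some computed cases of the class; for further cases it may hold less often.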